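`C[N:8](/[N:9]=[CH:5]/O)[CH:6]=O`

Let us draw the ring in which the bonds change: C5, C6, N8 and N9, the four reacting atoms that close up at the saddle point. We start from `C[N:8](/[N:9]=[CH:5]/O)[CH:6]=O`. In it N8 carries a methyl group, the formyl carbon C6 and the neighbouring nitrogen N9. N9 is drawn with a double bond to C5, and C5 bears a hydroxyl group and a hydrogen.

Now the product, `C/[N:8]=[N:9]/[CH:5](O)[CH:6]=O`. The formyl group has left nitrogen and sits on carbon. Reading the two drawings side by side, N8-C6 breaks and C6-C5 forms. The formyl carbon passes over N9 from one end of the three-atom chain to the other. Around it the drawn bonds shift as well: N8-N9 rises to a double bond, and C5-N9 drops to a single bond. C5 ends up with four single bonds, to N9, to C6, to its hydroxyl oxygen and to its hydrogen.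

So much the whiteboard tells us. What it leaves open is the height of the pass. How high is the barrier for this formyl shift? And how much does that number move when we keep the geometries and change the level? Here we need a convention for the board: energies are given in electronic energy at B3LYP-D3(BJ)/def2-SVP in the gas phase, unless something else is named, and a barrier is counted from the minimum at the reactant end of the path.

We take the shifts before the barriers themselves, going through the levels by name. We begin by staying with the geometries' own level and looking only at its dispersion term: at B3LYP-D3(BJ)/def2-SVP, in electronic energy, the D3(BJ) dispersion term moves the barrier, counted from the minimum at the reactant end of the path, by 0.2 kcal/mol, which counts as about the same. Then we change the level itself. For the next one, set against B3LYP-D3(BJ)/def2-SVP, M06-2X/def2-TZVP//B3LYP-D3(BJ)/def2-SVP moves the barrier, counted from the minimum at the reactant end of the path, by 0.3 kcal/mol, which counts as about the same, both in electronic energy in the gas phase. For the one after that, set against B3LYP-D3(BJ)/def2-SVP, ωB97M-V/def2-TZVP//B3LYP-D3(BJ)/def2-SVP lowers the barrier, counted from the minimum at the reactant end of the path, by 2.2 kcal/mol, both in electronic energy in the gas phase.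

With the shifts on the board we can write the barriers beside them, in the same order of levels: on the geometries optimised at B3LYP-D3(BJ)/def2-SVP, the saddle point's and those of the minima on both sides, the barrier in electronic energy above the minimum at the reactant end of the path in the gas phase comes to 62.8 kcal/mol at B3LYP-D3(BJ)/def2-SVP, 62.6 kcal/mol at B3LYP/def2-SVP, 62.5 kcal/mol at M06-2X/def2-TZVP and 60.6 kcal/mol at ωB97M-V/def2-TZVP.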